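Start with what is bonded to what. The ketone `N#Cc1ccc([C:5](=[O:6])C(F)F)cc1` has its carbonyl carbon C5 between a difluoromethyl group and a benzene ring, and that ring carries a cyano group para to C5. The other molecule, `[BH3-:7][NH3+:3]`, is the amine borane: boron B7 and nitrogen N3 are joined to each other, B7 bears three hydrogens and a formal negative charge, and N3 bears three hydrogens and a formal positive charge. The reaction as drawn is `[BH3-:7][NH3+:3].N#Cc1ccc([C:5](C(F)F)=[O:6])cc1>>[BH2:7][NH2:3].N#Cc1ccc([C@@H:5](C(F)F)[OH:6])cc1`. The step drawn here, read from left to right, is a transfer of two hydrogens from an amine borane to a carbonyl group.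

Two of those hydrogens are the ones to watch: H7 on boron and H3 on nitrogen. H7 passes from B7 to the carbonyl carbon: B7-H7 breaks and H7-C5 forms. H3 passes from N3 to the carbonyl oxygen: H3-N3 breaks and H3-O6 forms. C5-O6 drops to a single bond. On the product side, C5 has four neighbours: O6, the former H7, the carbon of the difluoromethyl group and the ring carbon. These are four different groups, and the drawing gives C5 a defined configuration. O6 is now the oxygen of a hydroxyl group, with the former H3 on it, and the organic product is the alcohol `N#Cc1ccc([C@H](O)C(F)F)cc1`. The other product is `[BH2:7][NH2:3]`, in which B7 and N3 each bear two hydrogens and neither atom has a formal charge.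

The energies are electronic, in the gas phase; by reaction energy is meant the difference between the separate, relaxed molecules of the two sides; only the level of the energy changes: the geometries are those of B3LYP-D3(BJ)/def2-SVP. For this step the calculation gives a reaction energy of -29.2 kcal/mol at M06-2X/def2-TZVP and of -26.8 kcal/mol at ωB97M-V/def2-TZVP; the shift is +2.4 kcal/mol. Among the 296 steps counted for this class, the median shift is +2.3 kcal/mol, with eight of ten between +2.0 kcal/mol and +2.7 kcal/mol; this step, one of those counted, lies inside that span. On a further step of the class, the reaction energy at ωB97M-V/def2-TZVP is estimated as the one at M06-2X/def2-TZVP plus 2.3 kcal/mol, with a margin of 0.4 kcal/mol, that span's farthest reach from its median; such a margin covers the move from one level to the other and says nothing of the error left at the second. For this step the rule yields -29.2 kcal/mol plus 2.3 kcal/mol, that is -26.9 kcal/mol; the calculation at ωB97M-V/def2-TZVP has -26.8 kcal/mol; the difference, 0.1 kcal/mol, is inside the margin.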